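Student: How do I think through this step, `C/[N+:3]([CH2-:7])=[CH:9]/C#N.COC[N:2]=[CH2:1]>>COC[N:2]1[C@H:9](C#N)[N:3](C)[CH2:7][CH2:1]1`?

Tutor: Start with the groups on the reacting atoms. C9 carries a cyano group and one hydrogen, and it is double-bonded to the positively charged N3, which also bears a methyl group. C7 is a methylene end with the formal negative charge, joined to N3. In the other molecule, N2 bears the methoxymethyl group and is double-bonded to C1, another methylene end.

As drawn, from left to right, this step is a 1,3-dipolar cycloaddition of an azomethine ylide to an imine.

Partner A is `[CH2-:7]/[N+:3](C)=[CH:9]\C#N`, which bears N3, C7 and C9, and partner B is `[CH2:1]=[N:2]COC`, which bears C1 and N2.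

Two bonds have to form, C9-N2 and C7-C1, and N2-C1 and N3-C9 each drop to a single bond. The drawn product holds a five-membered ring. So ask: does the path pass through an intermediate? How long are the new bonds at the saddle point, and how far has each come there? Which partner gives electrons? How high is the barrier, and where does the step end?

The path runs in one stage. The optimised structure has 2.35 Å for C9-N2 and 2.13 Å for C7-C1 at the transition state.

For the progress of each bond, note that by bond order is meant the Wiberg bond order in the IAO basis, by charge the IAO charge, at B3LYP-D3(BJ)/def2-SVP. C9-N2 has covered 25% of the way to its product bond order at the transition state, and C7-C1 has covered 43% of the way to its product bond order. On average the two forming bonds stand at 34% of their change in bond order, and the saddle point is early.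

Now for the energies: unless the sentence names something else, read every energy as electronic energy at ωB97M-V/def2-TZVP on geometries from B3LYP-D3(BJ)/def2-SVP in the gas phase and every barrier as measured from the complex of the two partners. On the question of electron flow, compare the frontier orbitals: the gap from the HOMO of partner A to the LUMO of partner B at B3LYP-D3(BJ)/def2-SVP, 4.6 eV, is smaller than the gap from the HOMO of partner B to the LUMO of partner A at B3LYP-D3(BJ)/def2-SVP, 5.5 eV.

What does it cost to bend each partner into shape? Here the electronic distortion energy of partner A at B3LYP-D3(BJ)/def2-SVP in the gas phase, 13.2 kcal/mol, is larger than that of partner B, 9.2 kcal/mol. Set against that stands an electronic interaction energy of -22.9 kcal/mol between the two distorted partners at the transition state at B3LYP-D3(BJ)/def2-SVP in the gas phase.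

How high is the climb? The calculation gives a 9.8 kcal/mol barrier in electronic energy above the complex of the two partners at ωB97M-V/def2-TZVP//B3LYP-D3(BJ)/def2-SVP in the gas phase. The step closes with a reaction energy that comes to -47.2 kcal/mol in electronic energy between the minima at the two ends of the path at ωB97M-V/def2-TZVP//B3LYP-D3(BJ)/def2-SVP in the gas phase.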